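`C=[N:7][C:1](=O)[O:4][C:5](=C)C`

C1 is a carbonyl carbon bonded to N7 and O4, and O4 links C1 to C5, which carries a methyl group and a methylene end on a double bond, as the reaction shows: `C=[N:7][C:1](=O)[O:4][C:5](=C)C>>C=[N:7][C:5](=C)C.O=[C:1]=[O:4]`. The steps of one class all share one pattern of changing bonds between the same elements; in this step a carbon-nitrogen bond forms, a carbon-nitrogen bond breaks, a carbon-oxygen bond breaks and a carbon-oxygen single bond becomes a double bond; the members are steps that start from one molecule, taken from two public data sets and computed anew. The sorting looks at the changing bonds and at which of them share an atom, at nothing beyond in the molecule; the members hold up to 10 non-hydrogen atoms.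

What is the one molecule at the start? The reactant `C=[N:7][C:1](=O)[O:4][C:5](=C)C` is an open chain with no ring. N7 holds a methylene end by a double bond and C1 by a single bond, and O4 has two single bonds, one to C1 and one to C5. The reacting atoms run as a chain, N7, C1, O4, C5, and its two ends, N7 and C5, carry no bond between them.

Which bonds change? C5-N7 forms between the two ends of that chain, while C5-O4 breaks and C1-N7 breaks. C1-O4 rises to a double bond. At the saddle point C1, O4, C5 and N7 form a ring of four atoms.

What comes out? There are two molecules: `O=[C:1]=[O:4]`, carbon dioxide, with C1 now double-bonded to O4 as well as to its carbonyl oxygen, and `C=[N:7][C:5](=C)C`, where N7 bears C5 in place of C1.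

On geometries from B3LYP-D3(BJ)/def2-SVP throughout: electronic energies in the gas phase, with barriers from the minimum at the reactant end of the path. 46.8 kcal/mol at B3LYP-D3(BJ)/def2-SVP, 48.2 kcal/mol at ωB97M-V/def2-TZVP: this step's barrier moves by +1.4 kcal/mol between the two. Eight of ten of the 128 steps of its class computed alike show a move between -1.4 kcal/mol and +4.9 kcal/mol, with a median of +1.0 kcal/mol: this step lies inside that span. Here the allowance outweighs the class's median move, +1.0 kcal/mol; what carries over to a next step computed alike is the barrier at B3LYP-D3(BJ)/def2-SVP plus the class's median, with an allowance of 3.9 kcal/mol, as an estimate of the barrier at ωB97M-V/def2-TZVP: it held in eight of ten or more of these steps. If nothing is added, this step's barrier at B3LYP-D3(BJ)/def2-SVP is 1.4 kcal/mol off the one at ωB97M-V/def2-TZVP; the class's median added gives a sum of 47.8 kcal/mol, 0.4 kcal/mol away: within the allowance. This step belongs to the 128 steps counted.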